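What barrier does the step below show at each of several levels of theory, and how far does each figure stand from that of the level at which the geometry was found?

In the reaction `N#CC/[CH:6]=[S+:2]/[O-:9].FC(F)(F)[C:1]#[CH:4]>>N#CC[C@H:6]1[S:2][O:9][C:1](C(F)(F)F)=[CH:4]1`, C6 carries a hydrogen and a methylene group bearing the cyano group. S2 is bonded to C6 and to O9, with the positive formal charge on S2 and the negative one on O9. In the other reactant, C1 carries the trifluoromethyl group and C4 carries a hydrogen. Two new bonds link the reactants: C6-C4 forms and O9-C1 forms. C6-S2 drops to a single bond, and C4-C1, a triple bond as drawn, is a double bond in the product. The product holds a ring of five atoms: S2, O9, C1, C4 and C6.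

The step drawn here, read from left to right, is a 1,3-dipolar cycloaddition of a sulfine (a thiocarbonyl oxide) to an alkyne.

The saddle point and the minima on both sides were optimised at B3LYP-D3(BJ)/def2-SVP in gas phase, and at the saddle point the reacting atoms form a ring of five atoms. Every other level is a single point on those structures. How high is the barrier at each level? What reaction energy does each level assign? How far does each level stand from the geometry's own?

Unless something else is named, an energy here is an electronic energy at B3LYP-D3(BJ)/def2-SVP in the gas phase, and a barrier is counted from the separated molecules. The saddle point comes with a barrier in electronic energy above the separated molecules at B3LYP-D3(BJ)/def2-SVP in the gas phase that comes to 8.7 kcal/mol. The first single point yields a barrier in electronic energy above the separated molecules at B3LYP/def2-SVP//B3LYP-D3(BJ)/def2-SVP in the gas phase that comes to 15.5 kcal/mol. A change of basis set brings a barrier in electronic energy above the separated molecules at B3LYP-D3(BJ)/6-31G(d)//B3LYP-D3(BJ)/def2-SVP in the gas phase that comes to 8.3 kcal/mol. Three single points remain, all sharing a second functional, taken here with one basis set after another. The first of them has a barrier in electronic energy above the separated molecules at M06-2X/6-31G(d)//B3LYP-D3(BJ)/def2-SVP in the gas phase that comes to 11.1 kcal/mol. The second carries a barrier in electronic energy above the separated molecules at M06-2X/6-311+G(d,p)//B3LYP-D3(BJ)/def2-SVP in the gas phase that comes to 13.2 kcal/mol. The third shows a barrier in electronic energy above the separated molecules at M06-2X/def2-TZVP//B3LYP-D3(BJ)/def2-SVP in the gas phase that comes to 18.7 kcal/mol.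

Now the reaction energies, with the levels in the same order. The calculation opens with a -71.7 kcal/mol reaction energy in electronic energy between the separate, relaxed molecules of the two sides at B3LYP-D3(BJ)/def2-SVP in the gas phase. Next comes a -65.6 kcal/mol reaction energy in electronic energy between the separate, relaxed molecules of the two sides at B3LYP/def2-SVP//B3LYP-D3(BJ)/def2-SVP in the gas phase. The change of basis set brings a -70.4 kcal/mol reaction energy in electronic energy between the separate, relaxed molecules of the two sides at B3LYP-D3(BJ)/6-31G(d)//B3LYP-D3(BJ)/def2-SVP in the gas phase. The second functional starts with a -76.0 kcal/mol reaction energy in electronic energy between the separate, relaxed molecules of the two sides at M06-2X/6-31G(d)//B3LYP-D3(BJ)/def2-SVP in the gas phase. Its second basis set has a -70.1 kcal/mol reaction energy in electronic energy between the separate, relaxed molecules of the two sides at M06-2X/6-311+G(d,p)//B3LYP-D3(BJ)/def2-SVP in the gas phase. Its third shows a -59.7 kcal/mol reaction energy in electronic energy between the separate, relaxed molecules of the two sides at M06-2X/def2-TZVP//B3LYP-D3(BJ)/def2-SVP in the gas phase.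

What remains is the distance of each barrier from the one at the geometry's own level. For the first single point, at B3LYP-D3(BJ)/def2-SVP, in electronic energy, the D3(BJ) dispersion term lowers the barrier, counted from the separated molecules, by 6.8 kcal/mol. For the change of basis set, going from B3LYP-D3(BJ)/def2-SVP to B3LYP-D3(BJ)/6-31G(d)//B3LYP-D3(BJ)/def2-SVP, in electronic energy in the gas phase, moves the barrier, counted from the separated molecules, by 0.4 kcal/mol, which counts as about the same. With the second functional and its first basis set, going from B3LYP-D3(BJ)/def2-SVP to M06-2X/6-31G(d)//B3LYP-D3(BJ)/def2-SVP, in electronic energy in the gas phase, raises the barrier, counted from the separated molecules, by 2.4 kcal/mol. With its second basis set, going from B3LYP-D3(BJ)/def2-SVP to M06-2X/6-311+G(d,p)//B3LYP-D3(BJ)/def2-SVP, in electronic energy in the gas phase, raises the barrier, counted from the separated molecules, by 4.5 kcal/mol. With its third, going from B3LYP-D3(BJ)/def2-SVP to M06-2X/def2-TZVP//B3LYP-D3(BJ)/def2-SVP, in electronic energy in the gas phase, raises the barrier, counted from the separated molecules, by 10.0 kcal/mol.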